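Look first at what sits on the reacting atoms. The reactant `O=[C:8]1[CH2:6][C:1](c2ncco2)=[CH:7][CH2:3][O:5]1` is a six-membered ring lactone. C1 carries the oxazolyl group and is joined by a double bond to C7. C7 bears one hydrogen and is bonded to the methylene carbon C3. C3 is bonded to the ring oxygen O5, and O5 is bonded to the carbonyl carbon C8. C8 is bonded to a second methylene carbon, C6, and C6 is bonded to C1.

What has to happen to reach the products? Two ring bonds break, C6-C8 and C3-O5. One product is carbon dioxide, and the other is the diene `[CH2:3]=[CH:7][C:1](=[CH2:6])c1ncco1`, which still has the oxazolyl group on C1. C6-C1 rises to a double bond, and so does C7-C3. O5-C8 also rises to a double bond, while C1-C7 drops to a single bond.

What would you predict from the drawing alone? The forecaster reasoned that the electrons would shift around a closed loop. It reasoned that one concerted transition state would carry the whole change, with no intermediate. Which of the two breaking bonds should go first? The forecaster thought C3-O5 would be the weaker of the pair. It reasoned that the allylic position and the lone pairs on O5 would help that bond to stretch. The forecaster expected C6-C8 to be stiffer and to change after C3-O5.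

And where should the transition state sit? The forecaster argued that conjugation of the oxazolyl group with the emerging diene should pull it toward the middle. It reasoned that the gain from forming carbon dioxide would also keep it from being late. It concluded that the transition state would be central. How high should the barrier be? The forecaster thought this loss of carbon dioxide would need heating and would still be easier than a purely hydrocarbon retro cycloaddition.

Now follow the reaction along its path, and keep your eye on the two ring bonds that break. Barriers are counted from the minimum at the reactant end of the path; unless something else is named they are given in electronic energy, in the gas phase, at B3LYP-D3(BJ)/def2-SVP. The bond orders are of Wiberg's kind, in the IAO basis.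

What is there to look at on the way up? Take the carbon-oxygen bond and the carbon-carbon bond of the ring at one point of the climb. In the ring at that point, 26% into the stretch of the path in which the bonds change, the electronic energy at B3LYP-D3(BJ)/def2-SVP in the gas phase stands at 28.9 kcal/mol above the minimum at the reactant end of the path; C6-C8 is 1.57 Å long (bond order 0.89), C3-O5 is 1.91 Å long (0.65).

Next comes the summit of the path. Where does the transition state lie? The transition state comes at 52% of the stretch of the path in which the bonds change. And how high is it? The calculation gives a 38.6 kcal/mol barrier in electronic energy above the minimum at the reactant end of the path at B3LYP-D3(BJ)/def2-SVP in the gas phase. Beside it stands a 45.0 kcal/mol barrier in electronic energy above the minimum at the reactant end of the path at ωB97M-V/def2-TZVP//B3LYP-D3(BJ)/def2-SVP in the gas phase. The blind forecast of 37.0 kcal/mol for the barrier in electronic energy above the minimum at the reactant end of the path at B3LYP-D3(BJ)/def2-SVP in the gas phase was 1.6 kcal/mol too low, which counts as a hit. As for the position of the saddle point on the path, the blind forecast that the transition state would be central holds: judged by how far the bond changes have come, the transition state is central.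

Now go over to the far side, close to the product end, and look at the same two ring bonds again. There, 96% into the stretch of the path in which the bonds change, the electronic energy at B3LYP-D3(BJ)/def2-SVP in the gas phase stands at 18.2 kcal/mol above the minimum at the reactant end of the path; C6-C8 is 2.31 Å long (bond order 0.10), C3-O5 is 2.52 Å long (0.02).

Do the two bonds change together or one after the other? C3-O5 reaches half of its change at 39% of the stretch of the path in which the bonds change, and C6-C8 reaches half of its change at 63% of that stretch. On the sequence, the blind forecast that C3-O5 would change before C6-C8 along the path holds: along the path C3-O5 changes before C6-C8. The forecast that the path would run in one stage holds: along the path the bonds change in one stage.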